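On the left of the drawing stands `C=C/[CH:7]=[N+:1](\C)[CH2-:4]`. A vinyl group sits on C7, which is double-bonded to N1; a methyl group sits on N1, which carries the formal positive charge; and C4 is a plain methylene end with the formal negative charge. Its partner is `COC[CH:2]=[CH2:9]`, with the methoxymethyl group on C2 and a plain methylene end at C9. On the right stands `C=C[C@H:7]1[N:1](C)[CH2:4][CH2:9][C@@H:2]1COC`. As drawn, from left to right, this step is a 1,3-dipolar cycloaddition of an azomethine ylide to an alkene.

The product as drawn holds a five-membered ring with one nitrogen in it. Going round that ring, the atoms run N1, C7, C2, C9, C4. C7 is joined to C2 and C4 to C9, so two bonds form. C7-N1 drops to a single bond, and so does C2-C9. The vinyl group stays on C7, the methoxymethyl group stays on C2, and these two carbons end up as neighbours in the ring, each a stereocentre as drawn. The methyl group stays on N1. The step as calculated runs through the exo transition state, and its reacting atoms form a ring of five atoms.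

Unless something else is named, an energy here is an electronic energy at B3LYP-D3(BJ)/def2-SVP in the gas phase and a barrier is counted from the complex of the two partners. Bond orders are Wiberg bond orders in the IAO basis and charges are IAO charges.

The atoms to watch are C7 and C2, and C4 and C9, the two pairs that have to meet. 3% into the stretch of the path in which the bonds change, the electronic energy at B3LYP-D3(BJ)/def2-SVP in the gas phase stands at 0.8 kcal/mol above the complex of the two partners; C7-C2 is 2.78 Å long (bond order 0.08), C4-C9 is 2.72 Å long (0.11).

Where does the transition state lie? 30% of the stretch of the path in which the bonds change lies before the transition state. How far apart are C7 and C2, and C4 and C9, at that spot? 30% into the stretch of the path in which the bonds change, the electronic energy at B3LYP-D3(BJ)/def2-SVP in the gas phase stands at 2.2 kcal/mol above the complex of the two partners; C7-C2 is 2.54 Å long (bond order 0.20), C4-C9 is 2.38 Å long (0.29). How far have the two forming bonds come by then? Early or late is judged here by the bond orders: on average the two forming bonds have come 22% of their way at the transition state (early under 40%, late over 60%), which makes it early; the place on the way, in per cent of the stretch, is a second measure.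

How high is the climb to that spot? The calculation gives a barrier of 2.2 kcal/mol at B3LYP-D3(BJ)/def2-SVP in the gas phase, in electronic energy, above the complex of the two partners. Beside it, the calculation has a barrier of 3.2 kcal/mol at ωB97M-V/def2-TZVP//B3LYP-D3(BJ)/def2-SVP in the gas phase, in electronic energy, above the complex of the two partners. The path has a single stage.

How long are C7-C2 and C4-C9 where the stretch runs out? 99% into the stretch of the path in which the bonds change, the electronic energy at B3LYP-D3(BJ)/def2-SVP in the gas phase stands at 38.7 kcal/mol below the complex of the two partners; C7-C2 is 1.77 Å long (bond order 0.86), C4-C9 is 1.57 Å long (0.97). From the point at 99% of that stretch the energy has 10.1 kcal/mol yet to fall to the minimum at the product end of the path. For the step as drawn, the calculation arrives at a reaction energy of -48.8 kcal/mol at B3LYP-D3(BJ)/def2-SVP in the gas phase, in electronic energy, between the minima at the two ends of the path. For steps of this kind the more reliable ωB97M-V/def2-TZVP puts the reaction energy about 9 kcal/mol lower than B3LYP-D3(BJ)/def2-SVP does, which would make it about -58 kcal/mol for this step.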